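What can be read off the drawing alone? The step is drawn as `c1ccc([C:3]#[N+:6][S-:5])cc1.COC[CH:1]=[CH2:8]>>COC[C@H:1]1[C:3](c2ccccc2)=[N:6][S:5][CH2:8]1`. C3 carries a phenyl group and is joined to N6, and N6 carries S5 at the end of the chain. On the other molecule, C1 carries a methoxymethyl group, while C8 is a methylene end. Partner A is `[S-:5][N+:6]#[C:3]c1ccccc1`, which bears C3, S5 and N6, and partner B is `[CH2:8]=[CH:1]COC`, which bears C1 and C8.

As drawn, from left to right, this step is a 1,3-dipolar cycloaddition of a nitrile sulfide to an alkene.

Which bonds have to change? Two bonds form, C3-C1 and S5-C8. The product holds a five-membered ring. C1-C8 drops to a single bond, and C3-N6 is drawn triple in partner A and double in the product.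

What might one claim before any calculation? The forecaster reasoned that the compact electrophilic end at C3 would give the shorter and more developed of the two new bonds. It reasoned that the large soft sulfur would stay at a long distance from C8 because the finished sulfur-carbon bond should itself be long. It concluded that C3-C1 would stand ahead of S5-C8 in its change of bond order. To the forecaster, partner A should be a reactive species, and the methoxymethyl group should neither strongly donate nor accept. It judged that the barrier above the complex would be somewhat higher than for an activated alkene.

These claims need testing, and the geometry comes first. The optimised structure has 2.24 Å for C3-C1 and 2.69 Å for S5-C8 at the transition state. The forecast of 2.20 Å for C3-C1 was 0.04 Å too short, which counts as a hit. At the sulfur end, the forecast of 2.60 Å for S5-C8 was 0.09 Å too short, which counts as a hit. The finished ring has C3-C1 measuring 1.53 Å at the product end of the path and S5-C8 measuring 1.85 Å.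

A measure of bonding is needed next, and here bond orders are Wiberg bond orders in the IAO basis and charges are IAO charges, at B3LYP-D3(BJ)/def2-SVP. How far has each new bond come? C3-C1 has made 30% of its change in bond order at the transition state, and S5-C8 has made 29% of its change in bond order. The bond order of C3-C1 at the transition state, 0.29, and that of S5-C8, 0.28, are about the same. The blind forecast that C3-C1 would be further along than S5-C8 at the transition state stays open: the calculation does not settle it.

Where on the path does this structure lie? The transition state is early. Along the path the bonds change in one stage.

How high is the climb to it? For the energies, unless something else is named, barriers are counted from the complex of the two partners and given in electronic energy, in the gas phase, at ωB97M-V/def2-TZVP//B3LYP-D3(BJ)/def2-SVP. The calculation gives a barrier of 15.7 kcal/mol in electronic energy above the complex of the two partners at ωB97M-V/def2-TZVP//B3LYP-D3(BJ)/def2-SVP in the gas phase. The blind forecast of 13.0 kcal/mol for the barrier in electronic energy above the complex of the two partners at ωB97M-V/def2-TZVP//B3LYP-D3(BJ)/def2-SVP in the gas phase was 2.7 kcal/mol too low.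

What does it cost to bend each partner into shape? The electronic distortion energy of partner B at B3LYP-D3(BJ)/def2-SVP in the gas phase, 6.0 kcal/mol, is smaller than that of partner A, 16.0 kcal/mol. The 16.0 kcal/mol of electronic energy to distort partner A, the 6.0 kcal/mol of electronic energy to distort partner B and the electronic interaction energy of -17.6 kcal/mol between them add up to the barrier of 4.4 kcal/mol in electronic energy above the separated molecules at B3LYP-D3(BJ)/def2-SVP in the gas phase.

Which way do electrons pass between the partners? The gap from the HOMO of partner A to the LUMO of partner B at B3LYP-D3(BJ)/def2-SVP, 5.7 eV, is larger than the gap from the HOMO of partner B to the LUMO of partner A at B3LYP-D3(BJ)/def2-SVP, 5.1 eV. The structure carries a net charge of 0.02 e on partner A at the transition state and a net charge of -0.02 e on partner B at the transition state.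

Where does the step end? The path arrives at a reaction energy that comes to -44.0 kcal/mol in electronic energy between the minima at the two ends of the path at ωB97M-V/def2-TZVP//B3LYP-D3(BJ)/def2-SVP in the gas phase.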